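Let me begin where the forecaster began. It had the structures, the bonds that change, the level and the medium. It had no number from the calculation. The reaction as drawn is `N#CC[C:2](=[CH2:9])[CH2:8][S:4][C:5]#[N:1]>>N#CC[C:2]([CH2:9][N:1]=[C:5]=[S:4])=[CH2:8]`.

As drawn, from left to right, this step is a [3,3]-sigmatropic rearrangement of an allylic cyanate or thiocyanate to an isocyanate or isothiocyanate.

I read the drawing atom by atom. C8 carries S4, S4 carries C5, and C5 ends in N1. C2 bears a cyanomethyl group and stands between C8 and C9. On the left, C2 is doubly bound to C9. On the right, N1 sits on C9 and C2 is doubly bound to C8. So N1-C9 forms and S4-C8 breaks. C2-C9 drops to a single bond. C8-C2 rises to a double bond. C5-S4 rises to a double bond as well. N1-C5 goes from triple to double in the drawing. The reacting atoms N1, C5, S4, C8, C2 and C9 form a ring of six atoms at the transition state.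

Now the forecast. The forecaster reasoned that the isothiocyanate should be the more stable isomer. It reasoned that the step should release energy, so the transition state should be early. The forecaster reasoned that sulfur forms long bonds and that its bond to C8 stretches readily. It expected S4-C8 to be the longer of the two bonds at the transition state. The forecaster judged that the cyanomethyl group on C2 should do little to the barrier. It reasoned that the ordered cyclic transition state should cost some entropy, so the free-energy barrier should sit a bit above the electronic one. It guessed a barrier and a length for each of the two bonds.

I go to the calculation now, and I start with the bond that must go. The calculation has S4-C8 at 1.87 Å at the reactant end of the path. The optimised saddle point has S4-C8 at 2.56 Å at the transition state. The forecast of 2.45 Å for S4-C8 proved 0.11 Å too short, which counts as a hit.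

Next, the forming bond. The computed product has N1-C9 at 1.43 Å at the product end of the path. Back at the saddle point, I read N1-C9 at 2.13 Å at the transition state. The forecast of 2.15 Å for N1-C9 proved 0.02 Å too long, which counts as a hit.

Lengths are settled, so I turn to bond orders. By bond order is meant the Wiberg bond order in the IAO basis, by charge the IAO charge, at B3LYP-D3(BJ)/def2-SVP. The forming bond shows a bond order of 0.32 for N1-C9 at the transition state, and the breaking bond shows a bond order of 0.34 for S4-C8. Around the ring I find a bond order of 1.52 for C5-S4 and a bond order of 2.40 for N1-C5. The allyl part has a bond order of 1.49 for C8-C2 and a bond order of 1.42 for C2-C9. Sulfur carries a charge of 0.23 e on S4 at the reactant end of the path, and the saddle point has a charge of 0.02 e on S4 at the transition state.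

How far along is each bond? N1-C9 stands at 32% of its change in bond order, and S4-C8 stands at 64% of its change in bond order. The two forming and breaking bonds have made 48% of their change in bond order on average. The blind forecast that the transition state would be early does not hold: the transition state is central. At the transition state, S4-C8 is further along than N1-C9. Along the path S4-C8 changes before N1-C9. The path runs in one stage.

Last come the energies. Here the level is PBE0-D3(BJ)/def2-TZVP//B3LYP-D3(BJ)/def2-SVP in the gas phase, energies are told in free energy (harmonic, 1 M) and a barrier is measured from the reactant at its lowest located minimum, save where something else is named. The whole step comes to a reaction energy of -6.6 kcal/mol at PBE0-D3(BJ)/def2-TZVP//B3LYP-D3(BJ)/def2-SVP in the gas phase, in free energy (harmonic, 1 M), between the reactant and the product, each at its lowest located minimum. For the climb to the transition state, the computed answer is a barrier of 23.9 kcal/mol at PBE0-D3(BJ)/def2-TZVP//B3LYP-D3(BJ)/def2-SVP in the gas phase, in free energy (harmonic, 1 M), above the reactant at its lowest located minimum. The blind forecast of 26.0 kcal/mol for the barrier in free energy (harmonic, 1 M) above the reactant at its lowest located minimum at PBE0-D3(BJ)/def2-TZVP//B3LYP-D3(BJ)/def2-SVP in the gas phase proved 2.1 kcal/mol too high.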